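How far along its path does the saddle point of this step lie, and where does that place the step among others of its class?

Fluorine is the one atom other than carbon, oxygen and hydrogen in the reaction `O=[C:6]=[CH2:8].FC=[C:4]=[O:1]>>O=[C:6]1[CH2:8]/[C:4](=C/F)[O:1]1`, and it sits on the unlabelled carbon next to C4, a carbon that also carries one hydrogen. C8 carries two hydrogens and nothing else beyond its bond to C6: it is a methylene end. C6 carries an unlabelled oxygen, and C4 carries O1.

The step drawn here, read from left to right, is a [2+2] cycloaddition of two ketenes to a 4-alkylidene beta-lactone (the diketene type).

One reactant is the parent ketene, a chain that runs from the unlabelled oxygen through C6 to C8, with a double bond on each side of C6. The other reactant is its fluorinated relative, a chain that runs from O1 through C4 to the fluorine-bearing carbon, with a double bond on each side of C4. Neither C6 nor C4 bears a hydrogen. Each reactant hands over two of the labelled atoms: C6 and C8 from the parent ketene, C4 and O1 from the fluorinated one.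

Two bonds form between the molecules. C8-C4 forms and joins the methylene end of the parent ketene to the central carbon of the fluorinated ketene. C6-O1 forms and joins the central carbon of the parent ketene to the oxygen of the fluorinated ketene. C8-C6 drops to a single bond, and C4-O1 drops to a single bond.

The product holds a four-membered ring. Going round it from C6, the atoms are C8, C4 and O1, and O1 closes back onto C6. In the product C6 carries both oxygens, the unlabelled one by a double bond and O1 by a single bond. C8 remains a methylene group, now set between C6 and C4. C4 carries O1 and C8 by single bonds and the fluorine-bearing carbon by a double bond, and that carbon stands outside the ring with its fluorine and its hydrogen.

A bond's progress is the share made of its change in Wiberg bond order from end to end of the path; the energies, electronic, in the gas phase, at B3LYP-D3(BJ)/def2-SVP, count from the complex of the two partners.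

The step has a barrier of 13.8 kcal/mol and a reaction energy of -35.0 kcal/mol.

At the saddle point C8-C4 measures 1.60 Å (bond order 0.78) and C6-O1 measures 2.43 Å (bond order 0.17).

47%: so far, on the mean, the two forming bonds have come at the saddle point; over 251 steps of the class, computed alike, the median is 33%, and the middle eight tenths run from 26% to 44%: this step lies over the upper end of that span.

These steps split at their median reaction energy, -30.8 kcal/mol: the more downhill half has its saddle points at a median of 28%, the other half at 39%: in this class the bonds have come less far at the saddle points of the more downhill steps; this step is of the more downhill half.

Beside two other classes computed alike, from the most downhill on, each with its median reaction energy and the median of how far the bonds have come at its saddle points: an intramolecular Diels-Alder reaction, 166 steps: -36.3 kcal/mol, 35%; this step's class, 251 steps: -30.8 kcal/mol, 33%; a Chugaev elimination, 42 steps: +2.6 kcal/mol, 45%.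

Of every 100 steps of this step's class 97 have the bond in C8-C4's place further along at the saddle point, 0 the one in C6-O1's place, and in 3 the two are level or no call can be made; in this step C8-C4 is the further along.

Within 11 points of the median of this step's class: there lie eight of ten or more of its steps, and so much a next step of the class has to allow for; less far the more downhill that next step is.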